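In the reactant `CO[C:4](=[CH2:2])[CH-:3][N+:1](c1ccccc1)=[CH2:7]`, N1 carries a phenyl group and a formal positive charge, and it is doubly bonded to the methylene end C7. Next to N1 stands C3, a carbon with one hydrogen and a formal negative charge. C3 is joined to C4, which bears a methoxy group and is doubly bonded to the second methylene end, C2. The product is `CO[C:4]1=[CH:3][N:1](c2ccccc2)[CH2:7][CH2:2]1`, which contains a five-membered ring. The phenyl group stays on N1 and the methoxy group stays on C4. The step drawn here, read from left to right, is a 1,5-electrocyclisation of a C-vinyl azomethine ylide.

Comparing the two drawings, one new bond appears: C7-C2 forms. In the same step N1-C7 drops to a single bond, C4-C2 drops to a single bond, and C3-C4 rises to a double bond. The formal charges of the reactant are gone from the product.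

The drawings leave open how much energy separates the reactant from the saddle point on the way to this ring. When a barrier is quoted for that climb, what exactly does the number refer to? And how far does it move when the energy is evaluated differently?

Energies are given in electronic energy at ωB97M-V/def2-TZVP//B3LYP-D3(BJ)/def2-SVP in the gas phase and a barrier is counted from the reactant at its lowest located minimum, unless something else is named. For this step, the calculation finds a barrier of 9.3 kcal/mol at ωB97M-V/def2-TZVP//B3LYP-D3(BJ)/def2-SVP in the gas phase, in electronic energy, above the reactant at its lowest located minimum.

The same structures serve again. What does each new evaluation return? On the geometries optimised at B3LYP-D3(BJ)/def2-SVP, the saddle point's and those of the minima on both sides, the barrier in electronic energy above the reactant at its lowest located minimum in the gas phase comes to 10.3 kcal/mol at B3LYP-D3(BJ)/def2-SVP, 10.8 kcal/mol at M06-2X/def2-TZVP, 9.5 kcal/mol at PBE0-D3(BJ)/def2-TZVP, 10.0 kcal/mol at ωB97X-D/def2-SVP and 9.3 kcal/mol at ωB97M-V/def2-TZVP. How far does each value sit from the first one in that list? For one pair, in electronic energy in the gas phase, the change from B3LYP-D3(BJ)/def2-SVP to M06-2X/def2-TZVP//B3LYP-D3(BJ)/def2-SVP moves the barrier, counted from the reactant at its lowest located minimum, by 0.5 kcal/mol: the two values count as about the same. For a second pair, in electronic energy in the gas phase, the change from B3LYP-D3(BJ)/def2-SVP to PBE0-D3(BJ)/def2-TZVP//B3LYP-D3(BJ)/def2-SVP moves the barrier, counted from the reactant at its lowest located minimum, by 0.8 kcal/mol: the two values count as about the same. For a third pair, in electronic energy in the gas phase, the change from B3LYP-D3(BJ)/def2-SVP to ωB97X-D/def2-SVP//B3LYP-D3(BJ)/def2-SVP moves the barrier, counted from the reactant at its lowest located minimum, by 0.3 kcal/mol: the two values count as about the same.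

Where does the step lead beyond the saddle point? The path ends at the five-membered ring. The step shows a -45.1 kcal/mol reaction energy at B3LYP-D3(BJ)/def2-SVP in the gas phase, in electronic energy, between the minima at the two ends of the path. The step has a -48.9 kcal/mol reaction energy at ωB97M-V/def2-TZVP//B3LYP-D3(BJ)/def2-SVP in the gas phase, in electronic energy, between the minima at the two ends of the path.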